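Start with the drawings. The parent ring is `c1n[nH:8][cH:3][cH:7]1`, a five-membered ring holding two neighbouring nitrogens. C3 is bonded to N8, which carries a hydrogen, and to C7, which carries H7. Between reactant and product, C7-H7 breaks and C3-H7 forms. The product `C1=[C+:7][CH2:3][NH:8][N-]1` has a tetrahedral C3, a formal positive charge on C7 and a formal negative charge on the other ring nitrogen. At the saddle point H7, C3 and C7 form a three-membered ring, with N8 outside it. The second member, `N[c:3]1[cH:7]cn[nH:8]1`, differs in one place only: the hydrogen on C3 is replaced by an amino group. The change sits directly on the atom that receives H7, next to the atom that gives it up.

What would one make of that without a computer? The forecaster pictured a bridged transition state with positive charge building on the ring carbons. It reasoned that the barrier would depend on how well the ring supports that charge. The forecaster thought the amino group would steady the reactant somewhat, which by itself should push the barrier up. It argued that a nitrogen lone pair directly on C3 would steady the charged transition state much more strongly. The forecaster assumed that the loss of this help in the product would not matter for the barrier. It therefore expected the amino member to have the lower barrier.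

A word on conventions: energies are given in electronic energy at ωB97X-D3/def2-TZVP in the gas phase, unless something else is named, and a barrier is counted from the reactant as the data set optimised it. The energies at ωB97X-D3/def2-TZVP are those of the data set of Grambow, Pattanaik and Green; the set checked for each saddle point that the motion of the imaginary mode fits the bonds that change and reports no path followed down from any of them; bond orders, charges and any energy named at B3LYP-D3(BJ)/def2-SVP are ours, on the data set's geometries. On which of the two barriers stands below the other: the blind forecast that the amino member would have the lower barrier does not hold: the barrier in electronic energy at ωB97X-D3/def2-TZVP in the gas phase (above the reactant as the data set optimised it) for the amino member, 83.0 kcal/mol, is higher than that for the hydrogen member, 81.8 kcal/mol. As for the size of the gap, the blind forecast of 4.0 kcal/mol for the gap by which the amino member would lie below the other, both barriers taken in electronic energy at ωB97X-D3/def2-TZVP in the gas phase (above the reactant as the data set optimised it), came out 5.2 kcal/mol too large. Member to member, the barrier in electronic energy at ωB97X-D3/def2-TZVP in the gas phase (above the reactant as the data set optimised it) of the amino member lies 1.2 kcal/mol above that of the hydrogen member.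

Now the two transition states, bond by bond; the bond orders are of Wiberg's kind, in the IAO basis, at B3LYP-D3(BJ)/def2-SVP on the data set's geometries. The amino group stands on C3. The bond to ask about at once is C3-H7: the share of its change in bond order that C3-H7 has made at the transition state of the hydrogen member, 75%, is smaller than that at the transition state of the amino member, 84%. Its counterpart is the bond from H7 to C7, where the share of its change in bond order that C7-H7 has made at the transition state of the amino member, 87%, is larger than that at the transition state of the hydrogen member, 79%. Within each member the two bonds can be set against each other: C7-H7 and C3-H7 are about equally far along at the transition state of the hydrogen member, and at the transition state of the amino member, C7-H7 and C3-H7 are about equally far along. How evenly the bonds change is a separate figure, and the synchronicity at the transition state of the hydrogen member, 0.97, and that at the transition state of the amino member, 0.98, are about the same. Averaged over the two bonds, the mean share of their change in bond order that the two forming and breaking bonds have made at the transition state of the amino member, 86%, is larger than that at the transition state of the hydrogen member, 77%. On the position of the saddle point between the two sides, the transition state is late in both members. That leaves the product side, and there the reaction energy in electronic energy at ωB97X-D3/def2-TZVP in the gas phase (between the two sides as the data set optimised them) for the amino member, 81.5 kcal/mol, is higher than that for the hydrogen member, 77.7 kcal/mol.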